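`[CH2:1]=[N+:2]=[N-:6].CC[C:4]#[C:9]C`

One hydrogen on C1 gives way to a methoxycarbonyl group, and that is the single change between the two reactions. The hydrogen member is drawn as `[CH2:1]=[N+:2]=[N-:6].CC[C:4]#[C:9]C>>CC[C:4]1=[C:9](C)[N:6]=[N:2][CH2:1]1`. The methoxycarbonyl member starts from `COC(=O)[CH:1]=[N+:2]=[N-:6]` and meets the same partner, `C[C:9]#[C:4]CC`, to give `CC[C:4]1=[C:9](C)[N:6]=[N:2][C@H:1]1C(=O)OC`. Reading the labels, two bonds form, C1-C4 and N6-C9, and a five-membered ring closes through C1, N2, N6, C9 and C4. The new group therefore sits directly on an atom that gains a bond, while N6, the other end of the chain through N2, lies two bonds away from C1.

What does a group at this position do to the barrier? And does its effect stay at C1, or does it reach N6?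

Energies come first. What follows is electronic energy at ωB97M-V/def2-TZVP on geometries from B3LYP-D3(BJ)/def2-SVP in the gas phase, with each barrier counted from the separated molecules, wherever nothing else is named. In the calculation, going from the hydrogen member to the methoxycarbonyl member raises the barrier in electronic energy above the separated molecules at ωB97M-V/def2-TZVP//B3LYP-D3(BJ)/def2-SVP in the gas phase by 1.8 kcal/mol, from 19.5 kcal/mol to 21.3 kcal/mol. Set beside it, the barrier in electronic energy above the separated molecules at B3LYP-D3(BJ)/def2-SVP in the gas phase for the hydrogen member, 16.2 kcal/mol, and that for the methoxycarbonyl member, 16.9 kcal/mol, are about the same.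

The next thing to examine is each member's transition state, where the reacting atoms form a ring of five atoms; in the methoxycarbonyl member the carbonyl group on C1 is s-trans, with its oxygen on the side of its bond to C1 away from the double bond C1-N2. The bond orders are of Wiberg's kind, in the IAO basis and the charges are IAO charges, at B3LYP-D3(BJ)/def2-SVP. How far along the path does each transition state stand? The transition state is early in both members.

The bond at the changed atom is the one to ask about next: how much of its change has C1-C4 made in each member, and how much has N6-C9 made at the other end of the chain? The two members are about the same in the share of its change in bond order that C1-C4 has made, the share of its change in bond order that N6-C9 has made, the charge on C4 and the charge on C9, all at the transition state. Each path ends in the five-membered ring of the product. For the whole step, the reaction energy in electronic energy between the separate, relaxed molecules of the two sides at ωB97M-V/def2-TZVP//B3LYP-D3(BJ)/def2-SVP in the gas phase for the methoxycarbonyl member, -48.3 kcal/mol, is higher than that for the hydrogen member, -55.7 kcal/mol.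

Two charges remain to be read. At C1 itself, the atom that carries the new group, the charge on C1 at the transition state of the methoxycarbonyl member, -0.18 e, is more positive than that at the transition state of the hydrogen member, -0.29 e. At N6, two bonds along the chain, the charge on N6 at the transition state of the hydrogen member, -0.11 e, is more negative than that at the transition state of the methoxycarbonyl member, -0.07 e.

Which of these charges goes along with the barrier in this pair?

In this pair the lower barrier in electronic energy above the separated molecules at ωB97M-V/def2-TZVP//B3LYP-D3(BJ)/def2-SVP in the gas phase goes with the more negative charge on N6 at the transition state.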